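We start with what the forecaster has in front of it: the structures as drawn and the list of bonds that change, and no number from the calculation. On the board we write the step: `COC[C@@H]1C[C@@H:9]2[N:8]=[N:2][C@@:7]1(C)[N:6]=[N:3]2>>COC[C@@H]1C[CH:9]=[N:8][N:2]=[C:7]1C.[N:3]#[N:6]`. The step drawn here, read from left to right, is a retro-Diels-Alder loss of dinitrogen from the bicyclic adduct of an azine and an alkene.

Let us read the left-hand side slowly. C7 and C9 are the two bridgeheads, and three bridges of two atoms join them: N2 and N8, N6 and N3, and a pair of ring carbons. Each nitrogen bridge is drawn with a nitrogen-nitrogen double bond. C7 is bonded to N6, N2, a methyl carbon and a ring carbon, and it carries no hydrogen. C9 is bonded to N3, N8, a ring methylene and one hydrogen. The methoxymethyl group stands on the ring carbon next to C7.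

Now the right-hand side. The N6 and N3 pair has left as dinitrogen, so C7-N6 breaks and N3-C9 breaks. C7-N2 rises to a double bond, C9-N8 rises to a double bond, N6-N3 rises to a triple bond, and N8-N2 drops to a single bond. The organic product keeps a ring of six atoms.

What would somebody expect from this drawing alone? The forecaster reasoned that the strong nitrogen-nitrogen triple bond and the conjugated ring should give the step a strong pull. It concluded that the saddle point should therefore come early. The forecaster thought that quaternary C7 would support partial positive or radical character better than C9. It concluded that C7-N6 would be the longer of the two breaking bonds at the saddle point. The forecaster guessed a length for each of them. The forecaster judged that this loss of dinitrogen should be facile. It guessed a free-energy barrier to match.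

Now we turn to the calculation, and we take the two breaking bonds one at a time. The optimised structures have C7-N6 measuring 1.49 Å at the reactant end of the path, and then C7-N6 measuring 1.83 Å at the transition state. The forecast of 2.20 Å for C7-N6 came out 0.37 Å too long.

On the other bridgehead we find N3-C9 measuring 1.48 Å at the reactant end of the path, and then N3-C9 measuring 1.80 Å at the transition state. The forecast of 2.05 Å for N3-C9 came out 0.25 Å too long. Side by side, C7-N6 at the transition state, 1.83 Å, and N3-C9, 1.80 Å, are about the same.

Lengths tell us where the atoms are, and we also want to know what has become of the bonding. For that we go to the bond orders. Bond orders are Wiberg bond orders in the IAO basis and charges are IAO charges, at B3LYP-D3(BJ)/def2-SVP. The two breaking bonds stand at a bond order of 0.55 for C7-N6 at the transition state and a bond order of 0.57 for N3-C9. Around the ring that stays, we read a bond order of 1.26 for C7-N2, a bond order of 1.28 for C9-N8 and a bond order of 1.54 for N8-N2. The departing pair of nitrogens has a bond order of 2.34 for N6-N3.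

How far has each breaking bond come? C7-N6 has covered 43% of the way to its product bond order, and N3-C9 has covered 41% of the way to its product bond order. The two breaking bonds have made 42% of their change in bond order on average. The blind forecast that the transition state would be early does not hold: the saddle point is central.

What about the sequence of events along the way? The path runs in one stage, and along the path C7-N6 and N3-C9 change together. C7-N6 and N3-C9 are about equally far along at the transition state. The motion over the pass comes with a single imaginary frequency of 530i cm-1. Within that motion, C7-N6 makes up 45% of the stretching of the two breaking bonds in the imaginary mode, and N3-C9 makes up 55% of the stretching of the two breaking bonds in the imaginary mode.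

That leaves the energies, and we should fix the convention on the board before we write any of them down. Unless something else is named, an energy here is a free energy (low modes after Grimme, 1 atm) at ωB97M-V/def2-TZVP on geometries from B3LYP-D3(BJ)/def2-SVP in the gas phase, and a barrier is counted from the minimum at the reactant end of the path. Over the whole step, the calculation gives a reaction energy of -45.0 kcal/mol in free energy (low modes after Grimme, 1 atm) between the minima at the two ends of the path at ωB97M-V/def2-TZVP//B3LYP-D3(BJ)/def2-SVP in the gas phase.

Next we ask how far the barrier moves. Going from the gas phase to the SMD (solvation model based on density) continuum model of acetonitrile at B3LYP-D3(BJ)/def2-SVP, in electronic energy, moves the barrier, counted from the reactant at its lowest located minimum, by 0.1 kcal/mol, which counts as about the same. Going from the gas phase to the SMD (solvation model based on density) continuum model of toluene at B3LYP-D3(BJ)/def2-SVP, in electronic energy, moves the barrier, counted from the reactant at its lowest located minimum, by 0.2 kcal/mol, which counts as about the same.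

The last question on the board is how high the pass stands across the methods we have. The barrier in free energy (low modes after Grimme, 1 atm) above the minimum at the reactant end of the path in the gas phase, always with the saddle point and the minima on both sides as optimised at B3LYP-D3(BJ)/def2-SVP, comes to 7.4 kcal/mol at B3LYP-D3(BJ)/def2-SVP, 6.9 kcal/mol at B3LYP/6-31G(d), 9.9 kcal/mol at PBE0-D3(BJ)/def2-TZVP, 10.6 kcal/mol at ωB97X-D/def2-TZVP and 10.3 kcal/mol at ωB97M-V/def2-TZVP. The blind forecast of 14.0 kcal/mol for the barrier in free energy (low modes after Grimme, 1 atm) above the minimum at the reactant end of the path at ωB97M-V/def2-TZVP//B3LYP-D3(BJ)/def2-SVP in the gas phase came out 3.7 kcal/mol too high.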